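Start at the reactant end of the path, with both partners exactly as drawn. Here is the whole step, with labels on the reacting atoms: `COC(=O)[N-:6]/[N+:2](C)=[N:1]/C.COC[C:8]#[CH:5]>>COC[C:8]1=[CH:5][N:1](C)[N:2](C)[N:6]1C(=O)OC`. Take the left-hand partner, `C/[N:1]=[N+:2](\C)[N-:6]C(=O)OC`, and read along its chain of three nitrogens. N2 stands in the middle, carries a methyl group and bears the formal plus charge. N1 carries a methyl group too and is joined to N2 by a double bond. N6 bears the formal minus charge and carries the methoxycarbonyl group. Now the other partner, `[CH:5]#[C:8]COC`. You see a triple bond between C5 and C8; C5 carries the hydrogen, and C8 carries the methoxymethyl group.

The step drawn here, read from left to right, is a 1,3-dipolar cycloaddition of an azimine to an alkyne.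

Now read the labels across the arrow, atom by atom. N1-C5 forms, and N6-C8 forms: those are the two new bonds. The product has a ring of five atoms. Walk round it and you meet N1, N2, N6, C8 and C5. N1-N2 drops to a single bond. C5-C8, drawn triple on the left, is drawn double on the right. The formal charges on N2 and N6 are gone from the drawing, and every substituent stays on its atom.

A word on the numbers: what follows is electronic energy at B3LYP-D3(BJ)/def2-SVP in the gas phase wherever nothing else is named, with each barrier counted from the complex of the two partners. For the bonds, bond orders are Wiberg bond orders in the IAO basis.

Keep your eye on two pairs of atoms, N1 with C5 and N6 with C8. Where do they stand on the climb? At 25% of the stretch of the path in which the bonds change the electronic energy at B3LYP-D3(BJ)/def2-SVP in the gas phase is 10.3 kcal/mol above the complex of the two partners, with N1-C5 at 2.29 Å (bond order 0.18), N6-C8 at 2.42 Å (0.13).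

Now the saddle point itself. Where does the transition state lie? The transition state comes at 40% of the stretch of the path in which the bonds change. Judged by how far the bond changes have come, the transition state is early. And how high is it? In the calculation the climb comes to a barrier of 12.2 kcal/mol in electronic energy above the complex of the two partners at B3LYP-D3(BJ)/def2-SVP in the gas phase. Beside it stands a barrier of 15.8 kcal/mol in electronic energy above the complex of the two partners at ωB97M-V/def2-TZVP//B3LYP-D3(BJ)/def2-SVP in the gas phase. Along the path the bonds change in one stage.

Go over the barrier and look at N1-C5 and N6-C8 again. How long are they now, and what bond orders do you read? At 98% of the stretch of the path in which the bonds change the electronic energy at B3LYP-D3(BJ)/def2-SVP in the gas phase is 33.2 kcal/mol below the complex of the two partners, with N1-C5 at 1.44 Å (bond order 1.07), N6-C8 at 1.57 Å (0.90). The point at 98% of that stretch is not the path's end: its energy stands 17.1 kcal/mol above the minimum at the product end of the path. The calculation gives a reaction energy of -50.3 kcal/mol in electronic energy between the minima at the two ends of the path at B3LYP-D3(BJ)/def2-SVP in the gas phase.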